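In the reaction `Clc1ccccc1[N:9]=[N+:8]=[N-:2].NC(=O)[CH:6]=[CH2:7]>>NC(=O)[C@@H:6]1[N:9](c2ccccc2Cl)[N:8]=[N:2][CH2:7]1`, N9 carries a phenyl ring with a chlorine atom ortho to it, and C6 carries a primary amide group. The other two end positions bear neither group: N2 is the terminal nitrogen of the azide, bonded only to N8, and C7 is the methylene end of the alkene, bonded to C6 and two hydrogens. N8 stands between N9 and N2 and bears the formal positive charge of the azide, while N2 bears the formal negative charge. The azide `[N-]=[N+]=Nc1ccccc1Cl` thus offers a chain of three nitrogens with two ends, and the alkene `C=CC(N)=O` offers two carbons to receive them.

Joining both ends of the chain to both carbons closes a ring of five atoms, and the product `NC(=O)[C@H:6]1[CH2:7][N:2]=[N:8][N:9]1c1ccccc1Cl` shows which end goes where: N9 is bonded to C6, and N2 to C7. The ring runs N9, N8, N2, C7, C6, so the nitrogen with the aryl group stands next to the carbon with the amide group, and C7 is the ring's methylene. The formal charges of the azide are gone in the product, where N9 is a neutral nitrogen with three single bonds. C6 is now a stereocentre, bearing hydrogen, the amide group, N9 and C7. Two bonds form in the same step, and at the saddle point the reacting atoms form a ring of five atoms, with the amide carbonyl group s-cis to the reacting C6-C7 double bond. How high does that saddle point stand above the pair of molecules?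

Each number in a solvent rests on single points at the gas-phase geometries, in electronic energy at B3LYP-D3(BJ)/def2-SVP, and is set against the gas phase; the barrier is counted from the complex of the two partners; up to 0.5 kcal/mol counts as about the same. The calculation finds a barrier of 17.1 kcal/mol in the gas phase for this addition. The conductor-like model raises the barrier by 0.2 kcal/mol in acetonitrile and raises it by 0.1 kcal/mol in toluene: both count as about the same as in the gas phase. SMD lowers the barrier by 0.3 kcal/mol in acetonitrile and lowers it by 0.6 kcal/mol in toluene: the first counts as about the same as in the gas phase. For toluene SMD leaves the barrier 0.7 kcal/mol below the conductor-like model's, the larger of the two gaps between the models. The charges are IAO charges. The labelled atoms are the azide nitrogens N9, N8 and N2 and the alkene carbons C6 and C7: N9-C6 and N2-C7 form, N9-N8 and C6-C7 drop to a single bond, and N2-N8 is drawn double on both sides. Signs aside, the labelled atoms bear 0.26 e less charge at the transition state than at the reactant end of the path. Of every 100 steps computed alike whose labelled atoms bear over 0.10 e less charge, signs aside, at the transition state, acetonitrile in the conductor-like model lowers the barrier in 31, leaves it about the same in 36 and raises it in 33: this step is one of the 36 with about the same barrier; in SMD acetonitrile leaves this step's barrier about the same.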